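`C[O:4][C@H:7](O)[CH2:1][O:8]N`

The bonds to be made and broken among C1, O4, C7 and O8 stand in the labelled reaction `C[O:4][C@H:7](O)[CH2:1][O:8]N>>C[O:4][CH2:1][C@H:7](O)[O:8]N`. The bonds that change in this step: two carbon-oxygen bonds form and two carbon-oxygen bonds break; the members of its class, steps that start from one molecule, drawn from two public data sets and recomputed here, share this pattern. For the class it counts which bonds change and which of them share an atom, nothing else in the molecule; no member has more than 9 non-hydrogen atoms. The reactant is a hemiacetal on a two-carbon chain. C7 is its stereocentre: it carries a hydrogen, a hydroxyl group and O4, and it is joined to the methylene carbon C1. O4 is the oxygen of a methoxy group, its further substituent a methyl group. C1 bears two hydrogens and O8, and O8 carries an amino group, which gives the chain an aminooxy substituent at its methylene end. C7-O4 breaks and C1-O8 breaks; in the same step C7-O8 forms and C1-O4 forms. At the saddle point the reacting atoms C1, O4, C7 and O8 make up a ring of four atoms. The product has O4 with its methyl group on C1, and O8 with its amino group on C7, beside the hydroxyl group and the hydrogen of that carbon. Geometries from B3LYP-D3(BJ)/def2-SVP; on them electronic energies in the gas phase, barriers from the minimum at the reactant end of the path. +5.0 kcal/mol: by so much this step's barrier moves from B3LYP-D3(BJ)/def2-SVP, 77.9 kcal/mol, to ωB97M-V/def2-TZVP, 82.9 kcal/mol. The 127 steps of its class computed alike show +3.4 kcal/mol in the median for that change, eight of ten between +0.9 kcal/mol and +5.3 kcal/mol: this step lies inside that span. Take the barrier at B3LYP-D3(BJ)/def2-SVP of a next step computed alike and add the median of its class; the barrier at ωB97M-V/def2-TZVP should lie within 2.5 kcal/mol of that: in the class itself that held for eight of ten or more of the steps. Taken as it is, this step's barrier at B3LYP-D3(BJ)/def2-SVP misses the one at ωB97M-V/def2-TZVP by 5.0 kcal/mol; once the median is added the distance is 1.6 kcal/mol (the sum: 81.3 kcal/mol): within the allowance. This step belongs to the 127 steps counted.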